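How high is the barrier for this step, and how much does the number depend on the level of theory?

Let us begin with the groups around the reacting atoms, in the reaction as drawn: `CC(C)C[C:7]([C:2](C)=[O:3])=[C:8]=[O:6].C[C:10]#[CH:9]>>CC(C)C[c:7]1[c:2](C)[o:3][c:10](C)[cH:9][c:8]1=[O:6]`. In the ketene, C7 carries an isobutyl group and is bonded to C2. C2 carries a methyl group and is double-bonded to O3, while C8 is double-bonded to both C7 and O6. In the alkyne, C10 carries a methyl group and C9 a hydrogen.

Now compare the two sides. Two bonds form: O3-C10 and C8-C9. C2-C7 gains double-bond character, and O3-C2 and C7-C8 each drop to a single bond. C10-C9, a triple bond in the alkyne, becomes a double bond. The product holds a six-membered ring of C7, C2, O3, C10, C9 and C8, with O6 outside the ring on C8.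

As drawn, from left to right, this step is a [4+2] cycloaddition of an alpha-oxoketene with an alkyne to a 4H-pyran-4-one.

The saddle point and the minima on both sides were optimised at B3LYP-D3(BJ)/def2-SVP, and every other level here is a single point on those geometries. Two questions are open. How high is the saddle point? And what does each further level give for the barrier and the reaction energy?

Barriers are counted from the separated molecules; unless something else is named they are given in electronic energy, in the gas phase, at B3LYP-D3(BJ)/def2-SVP. For the saddle point, the calculation gives a barrier of 15.9 kcal/mol in electronic energy above the separated molecules at B3LYP-D3(BJ)/def2-SVP in the gas phase. The step as a whole carries a reaction energy of -64.9 kcal/mol in electronic energy between the separate, relaxed molecules of the two sides at B3LYP-D3(BJ)/def2-SVP in the gas phase.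

Next comes M06-2X/6-311+G(d,p). The saddle point now stands at a barrier of 22.1 kcal/mol in electronic energy above the separated molecules at M06-2X/6-311+G(d,p)//B3LYP-D3(BJ)/def2-SVP in the gas phase. For the two ends of the step, this single point yields a reaction energy of -58.7 kcal/mol in electronic energy between the separate, relaxed molecules of the two sides at M06-2X/6-311+G(d,p)//B3LYP-D3(BJ)/def2-SVP in the gas phase. In electronic energy in the gas phase, the change from B3LYP-D3(BJ)/def2-SVP to M06-2X/6-311+G(d,p)//B3LYP-D3(BJ)/def2-SVP raises the barrier, counted from the separated molecules, by 6.2 kcal/mol.

The same functional with another basis set is M06-2X/def2-TZVP. Its single point on the saddle point yields a barrier of 23.3 kcal/mol in electronic energy above the separated molecules at M06-2X/def2-TZVP//B3LYP-D3(BJ)/def2-SVP in the gas phase. The two ends of the step stand at a reaction energy of -58.8 kcal/mol in electronic energy between the separate, relaxed molecules of the two sides at M06-2X/def2-TZVP//B3LYP-D3(BJ)/def2-SVP in the gas phase. In electronic energy in the gas phase, the change from B3LYP-D3(BJ)/def2-SVP to M06-2X/def2-TZVP//B3LYP-D3(BJ)/def2-SVP raises the barrier, counted from the separated molecules, by 7.4 kcal/mol.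

Then the basis set stays and the functional changes, which brings us to ωB97M-V/def2-TZVP. The saddle point here comes with a barrier of 22.1 kcal/mol in electronic energy above the separated molecules at ωB97M-V/def2-TZVP//B3LYP-D3(BJ)/def2-SVP in the gas phase. The whole step carries a reaction energy of -59.8 kcal/mol in electronic energy between the separate, relaxed molecules of the two sides at ωB97M-V/def2-TZVP//B3LYP-D3(BJ)/def2-SVP in the gas phase. In electronic energy in the gas phase, the change from B3LYP-D3(BJ)/def2-SVP to ωB97M-V/def2-TZVP//B3LYP-D3(BJ)/def2-SVP raises the barrier, counted from the separated molecules, by 6.1 kcal/mol.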